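In `N=[C:9]=[CH:3][CH3:8]>>[H]/N=[CH:9]/[CH:3]=[CH2:8]`, C9-H8 forms and C8-H8 breaks. The bonds that change in this step: a carbon-hydrogen bond forms, a carbon-hydrogen bond breaks, a carbon-carbon single bond becomes a double bond and a carbon-carbon double bond becomes a single bond; the members of its class, steps that start from one molecule, drawn from a public data set and recomputed here, share this pattern. Of a structure only the changing bonds, and which of them have an atom in common, decide on membership; 8 non-hydrogen atoms is the largest member's size. The step is an isomerisation of one molecule: reactant and product hold the same atoms, and each is an open chain of four non-hydrogen atoms with no ring and no formal charge as drawn. The reactant is a ketenimine: C9 carries no hydrogen, and its two double bonds go to C3 and to a nitrogen bearing one hydrogen. C3 carries one hydrogen and links C9 to C8. C8 is the methyl carbon of the reactant and carries three hydrogens, H8 among them. H8 is the atom that changes place: it leaves C8 and ends on C9, two carbons that are both bonded to C3 and not to each other. At the saddle point the reacting atoms C8, C3, C9 and H8 form a ring of four atoms. C8-C3 rises to a double bond and C3-C9 drops to a single bond. The product is an imine carrying a vinyl group: C9 is now an imine carbon bearing the former H8, and C8 is a methylene end with two hydrogens. Counted from the minimum at the reactant end of the path: electronic energies, gas phase, geometries from B3LYP-D3(BJ)/def2-SVP throughout. From M06-2X/def2-TZVP to ωB97M-V/def2-TZVP this step's barrier goes from 77.0 kcal/mol to 75.8 kcal/mol: by -1.2 kcal/mol. That move has a median of -1.3 kcal/mol in its class (194 steps computed alike) and runs from -1.9 kcal/mol to -0.7 kcal/mol in eight of ten: this step lies inside that span. Take the barrier at M06-2X/def2-TZVP of a next step computed alike and add the median of its class; the barrier at ωB97M-V/def2-TZVP should lie within 0.6 kcal/mol of that: in the class itself that held for eight of ten or more of the steps. This step's own barriers, 77.0 kcal/mol at M06-2X/def2-TZVP and 75.8 kcal/mol at ωB97M-V/def2-TZVP, differ by 1.2 kcal/mol; the sum with the median, 75.7 kcal/mol, is 0.1 kcal/mol off, within the allowance. The 194 steps counted include this step.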